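`COc1cc[c:2]([O:7][CH2:5]/[CH:3]=[CH:10]/C)[cH:8][cH:6]1>>COC1=[CH:6][C@@H:8]([C@@H:10](C)[CH:3]=[CH2:5])[C:2](=[O:7])C=C1`

Of the bond between the ether oxygen and the allylic methylene carbon and the bond between the ring carbon next to the ether carbon and the methyl-bearing alkene carbon, which has come furthest at the transition state?

As drawn, the reactant is a benzene ring with a methoxy group and, opposite it, a butenyl ether group. The product is a cyclohexadienone with a methylallyl side chain beside the carbonyl group. C8-C10 forms and O7-C5 breaks.

Reactant end of the path, transition state, product end: in that order, the Wiberg orders (IAO basis, at B3LYP-D3(BJ)/def2-SVP) of the bonds that change: C8-C10 0.00, 0.32, 0.94; O7-C5 0.94, 0.18, 0.00; C2-O7 1.05, 1.52, 1.78; C5-C3 1.02, 1.61, 1.97; C8-C2 1.40, 1.16, 0.96; C3-C10 1.92, 1.35, 1.02; C8-C6 1.40, 1.29, 1.03.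

O7-C5 joins the ether oxygen to the methylene carbon of the butenyl chain, and C8-C10 joins an unsubstituted ring carbon to the alkene carbon that bears the methyl group. In the calculation, at the transition state O7-C5, which breaks, has gone through 81% of its change in bond order, the most among the bonds that form or break, and C8-C10, which forms, through 34%, the least.

Over the bonds that form or break (C8-C10 and O7-C5), and not over those that only change their order, the synchronicity at the transition state comes to 0.59; at 1 all of them would have gone through the same share of their change in bond order.

In e, and once more in the order reactant end of the path, transition state, product end, the labelled atoms bear these IAO charges, at B3LYP-D3(BJ)/def2-SVP: C8 -0.19, -0.16, -0.15; C2 0.18, 0.28, 0.35; O7 -0.34, -0.47, -0.43; C5 -0.04, -0.19, -0.30; C3 -0.16, -0.15, -0.12; C10 -0.12, -0.05, -0.07; C6 -0.20, -0.22, -0.22.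

C5 is the methylene carbon bonded to the ether oxygen in the reactant, and in the product it is the terminal carbon of the vinyl group. The computed charges show that on the way to the transition state C5 has become more negative by 0.15 e: the largest such shift among the labelled atoms.

Most of the shift in charge on the labelled atoms is done by the transition state.

Reactant end of the path, transition state, product end: in that order, the sum of the Wiberg orders of the changing bonds that end at one atom: C5 (O7-C5 and C5-C3): 1.96, 1.79, 1.97, the transition state's the lowest of the three.

For this step, with its boat-shaped ring of six reacting atoms at the transition state, the calculation gives a 42.0 kcal/mol barrier in electronic energy above the reactant at its lowest located minimum at ωB97M-V/def2-TZVP//B3LYP-D3(BJ)/def2-SVP in the gas phase.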